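The ring in which the bonds change holds six reacting atoms at the saddle point, and the reaction as drawn names them: `Br[C:9]([CH:4]=[CH2:5])=[CH2:1].c1coc([CH:2]=[O:7])n1>>Br[C:9]1=[CH:4][CH2:5][O:7][C@@H:2](c2ncco2)[CH2:1]1`. Going round that ring, the atoms are C1, C9, C4, C5, O7 and C2. The step drawn here, read from left to right, is a hetero-Diels-Alder reaction of a diene with a heterodienophile.

What has to be known before any energy is asked for? Which atoms join. Two bonds form: C1-C2, between a methylene end of the four-carbon chain and the aldehyde carbon, and C5-O7, between the other methylene end and the aldehyde oxygen. C9-C4 rises to a double bond in the new ring. C1-C9 drops to a single bond, C4-C5 drops to a single bond, and C2-O7 drops to a single bond. The bromine stays on C9 and the oxazole ring stays on C2, so neither substituent takes part in a bond change as drawn. The saddle point between these two sides is endo.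

Where was that saddle point found? The saddle point and the minima on both sides were optimised at B3LYP-D3(BJ)/def2-SVP, and every other level here is a single point on those geometries. Three questions stay open. How high is the barrier at that level? Which way does each other level shift it, and by how much? What reaction energy does each level give?

What follows is electronic energy at B3LYP-D3(BJ)/def2-SVP in the gas phase, with each barrier counted from the separated molecules, wherever nothing else is named.

Begin with the shifts, with the geometry's own level as the yardstick. What does B3LYP/6-31G(d) do to the barrier of this step? With B3LYP-D3(BJ)/def2-SVP as the reference, B3LYP/6-31G(d)//B3LYP-D3(BJ)/def2-SVP gives a barrier, counted from the separated molecules, that is 8.6 kcal/mol higher, in electronic energy in the gas phase. And M06-2X/def2-TZVP? With B3LYP-D3(BJ)/def2-SVP as the reference, M06-2X/def2-TZVP//B3LYP-D3(BJ)/def2-SVP gives a barrier, counted from the separated molecules, that is 5.0 kcal/mol higher, in electronic energy in the gas phase. And the last of the three? With B3LYP-D3(BJ)/def2-SVP as the reference, ωB97X-D/def2-TZVP//B3LYP-D3(BJ)/def2-SVP gives a barrier, counted from the separated molecules, that is 6.8 kcal/mol higher, in electronic energy in the gas phase.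

Those were differences; the heights come next. The step has a 16.7 kcal/mol barrier in electronic energy above the separated molecules at B3LYP-D3(BJ)/def2-SVP in the gas phase. Next stands a 25.3 kcal/mol barrier in electronic energy above the separated molecules at B3LYP/6-31G(d)//B3LYP-D3(BJ)/def2-SVP in the gas phase. Then comes a 21.7 kcal/mol barrier in electronic energy above the separated molecules at M06-2X/def2-TZVP//B3LYP-D3(BJ)/def2-SVP in the gas phase. The last entry is a 23.5 kcal/mol barrier in electronic energy above the separated molecules at ωB97X-D/def2-TZVP//B3LYP-D3(BJ)/def2-SVP in the gas phase.

What of the other end of the path, the ring as drawn with its new carbon-carbon and carbon-oxygen bonds? The product `BrC1=CCO[C@@H](c2ncco2)C1` has a reaction energy that comes to -27.5 kcal/mol in electronic energy between the separate, relaxed molecules of the two sides at B3LYP-D3(BJ)/def2-SVP in the gas phase. Next stands a reaction energy that comes to -20.5 kcal/mol in electronic energy between the separate, relaxed molecules of the two sides at B3LYP/6-31G(d)//B3LYP-D3(BJ)/def2-SVP in the gas phase. Then comes a reaction energy that comes to -29.3 kcal/mol in electronic energy between the separate, relaxed molecules of the two sides at M06-2X/def2-TZVP//B3LYP-D3(BJ)/def2-SVP in the gas phase. The last entry is a reaction energy that comes to -27.4 kcal/mol in electronic energy between the separate, relaxed molecules of the two sides at ωB97X-D/def2-TZVP//B3LYP-D3(BJ)/def2-SVP in the gas phase.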